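As drawn, `C[C:6]#[N+:7][CH2-:3]` has a methyl group on C6 and a bare methylene end at C3, with N7 standing between these two carbons. In `CC[C:9](C=O)=[CH2:2]` the ethyl group and the formyl group both stand on C9, while C2, the other end of the double bond C9-C2, carries hydrogens alone. Each end of the one molecule can meet either end of the other, and two carbon-carbon bonds form in each case. The substituted carbon at substituted carbon path, `C[C:6]#[N+:7][CH2-:3].CC[C:9](C=O)=[CH2:2]>>CC[C@@:9]1(C=O)[C:6](C)=[N:7][CH2:3][CH2:2]1`, joins C6 to C9 and C3 to C2, and it leads to `CC[C@]1(C=O)CCN=C1C`. The substituted carbon at unsubstituted carbon path, `C[C:6]#[N+:7][CH2-:3].CC[C:9](C=O)=[CH2:2]>>CC[C@@:9]1(C=O)[CH2:3][N:7]=[C:6](C)[CH2:2]1`, joins C6 to C2 and C3 to C9, and it leads to `CC[C@@:9]1(C=O)[CH2:3][N:7]=[C:6](C)[CH2:2]1`. Both products are five-membered rings of four carbons and one nitrogen. In both, the double bond C9-C2 drops to a single bond, C9 has four carbon neighbours, and N7 is doubly bound to C6. The two rings differ in what stands beside C9: C6 with its methyl group in one, the methylene C3 in the other.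

The forecaster reasoned that the filled orbital of the nitrile ylide would sit mainly on C6. It reasoned that the empty orbital of the alkene would sit mainly on C2. The forecaster judged that C6 meeting C2 would be the best electronic match. It argued that the bare methylene C3 should reach the substituted C9 at less cost than C6 with its methyl group. The forecaster expected that the substituted carbon at unsubstituted carbon path would have the lower barrier by a clear gap.

The setting, unless another is named: electronic energy, ωB97M-V/def2-TZVP//B3LYP-D3(BJ)/def2-SVP, the gas phase, with a barrier measured from the separated molecules. The blind forecast that the substituted carbon at unsubstituted carbon path would have the lower barrier does not hold: the barrier in electronic energy above the separated molecules at ωB97M-V/def2-TZVP//B3LYP-D3(BJ)/def2-SVP in the gas phase on the substituted carbon at substituted carbon path, -0.7 kcal/mol, is lower than that on the substituted carbon at unsubstituted carbon path, 0.5 kcal/mol. On the size of the gap, the blind forecast of 3.0 kcal/mol for the gap by which the substituted carbon at unsubstituted carbon path would lie below the other, both barriers taken in electronic energy above the separated molecules at ωB97M-V/def2-TZVP//B3LYP-D3(BJ)/def2-SVP in the gas phase, came out 4.2 kcal/mol too large.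

What do the two transition states look like? In both, the formyl group is s-trans to the reacting double bond C9-C2. The charges are IAO charges and the bond orders are of Wiberg's kind, in the IAO basis, at B3LYP-D3(BJ)/def2-SVP. In the calculation, the transition state is early in both paths. The two forming bonds of the path that joins C6 to C9 come next. C6-C9 stands at 11% of its change in bond order at the transition state of the substituted carbon at substituted carbon path, and C3-C2 stands at 24% of its change in bond order. The same question goes to the path that joins C6 to C2. C6-C2 stands at 22% of its change in bond order at the transition state of the substituted carbon at unsubstituted carbon path, and C3-C9 stands at 12% of its change in bond order.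

Now the two paths side by side. The substituted carbon at substituted carbon path is favoured over the substituted carbon at unsubstituted carbon path, of the paths computed, and the barrier in electronic energy above the separated molecules at ωB97M-V/def2-TZVP//B3LYP-D3(BJ)/def2-SVP in the gas phase of the substituted carbon at unsubstituted carbon path lies 1.2 kcal/mol above that of the substituted carbon at substituted carbon path. The optimised geometries carry their own energies, and there the barrier in electronic energy above the separated molecules at B3LYP-D3(BJ)/def2-SVP in the gas phase on the substituted carbon at unsubstituted carbon path, -3.3 kcal/mol, is higher than that on the substituted carbon at substituted carbon path, -4.6 kcal/mol. At the product end of each path, the calculation has it that the reaction energy in electronic energy between the separate, relaxed molecules of the two sides at ωB97M-V/def2-TZVP//B3LYP-D3(BJ)/def2-SVP in the gas phase on the substituted carbon at unsubstituted carbon path, -75.4 kcal/mol, is lower than that on the substituted carbon at substituted carbon path, -74.3 kcal/mol.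

Charges at the transition states are the next contrast, and the atoms to compare are the two carbons flanking N7: C3 with its hydrogens and C6 with its methyl group. The charge on C3 at the transition state of the substituted carbon at unsubstituted carbon path, -0.24 e, is more positive than that at the transition state of the substituted carbon at substituted carbon path, -0.27 e. For the carbon bearing the methyl group, the charge on C6 at the transition state of the substituted carbon at substituted carbon path, 0.11 e, is more positive than that at the transition state of the substituted carbon at unsubstituted carbon path, 0.07 e. Does the charge on C6 go along with the barrier in this pair?

In this pair the lower barrier in electronic energy above the separated molecules at ωB97M-V/def2-TZVP//B3LYP-D3(BJ)/def2-SVP in the gas phase goes with the more positive charge on C6 at the transition state.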